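In `C[CH:6](C)[CH2:9][N:4](C#N)[NH2:7]>>[H]/[N:7]=[N+:4](\C#N)[CH2-:9].C[CH2:6]C`, which bonds have to be made and broken at C6, C9, N7 and H7?

The steps of one class all share one pattern of changing bonds between the same elements; in this step a carbon-hydrogen bond forms, a carbon-carbon bond breaks, a hydrogen-nitrogen bond breaks and a nitrogen-nitrogen single bond becomes a double bond; the members are steps that start from one molecule, taken from a public data set and computed anew. In the steps of one class the same bonds change and the same ones share an atom; the members have at most 10 non-hydrogen atoms.

By label, C6-H7 forms, C6-C9 breaks and N7-H7 breaks. One molecule on the left gives two on the right.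

Take the reactant `C[CH:6](C)[CH2:9][N:4]([NH2:7])C#N` from its centre outward. N4 carries three groups: a cyano group, the methylene carbon C9 and the nitrogen N7. N7 is an amino nitrogen with two hydrogens, and H7 is one of them. C9 bears two hydrogens besides its bonds to N4 and C6. C6 is a branching carbon with two methyl groups, one hydrogen of its own and C9 as its fourth neighbour. Along the chain N7, N4, C9, C6, the atoms N7 and C6 stand at the two ends, with N4 and C9 between them. H7 is bound to N7 on the left of the arrow and to C6 on the right.

One product is propane, `C[CH2:6]C`, in which C6 bears the former H7 in the place of C9. The other product, `[H]/[N:7]=[N+:4](/[CH2-:9])C#N`, is new in the double bond drawn between the two nitrogens. In it N7 bears one hydrogen, N4 a formal positive charge, and C9, a methylene end, a formal negative charge.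

In this class one molecule passes through the saddle point; its barriers here are measured from the minimum at the reactant end of the path, at B3LYP-D3(BJ)/def2-SVP, on that level's own geometries and harmonic frequencies, the gas ideal at 1 atm, 298.15 K. To the electronic barrier are added the changes in zero-point energy and thermal enthalpy and the entropy term, which is minus the temperature times the change in entropy. A correction of -5.4 kcal/mol leads from this step's barrier of 85.0 kcal/mol in electronic energy to 79.6 kcal/mol in free energy. Counted over 51 of the class's steps, the correction has a median of -5.5 kcal/mol; the middle four fifths reach from -6.5 kcal/mol to -4.6 kcal/mol; the step told here lies inside that range. On a further step of the class take 5.5 kcal/mol off the electronic barrier and keep a margin of 1.0 kcal/mol: that held in at least four of five counted steps. For this step the median correction gives 79.5 kcal/mol, the computed barrier 79.6 kcal/mol: a gap of 0.1 kcal/mol, inside the margin. This step's electronic barrier is better taken from ωB97M-V/def2-TZVP, which on the same geometries gives 92.6 kcal/mol.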